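Which bonds have to be made and broken in `COC(=O)[C:5](S(C)(=O)=O)=[N+:9]=[N-:3].CC(=O)[C:1]#[CH:2]>>COC(=O)[C@:5]1(S(C)(=O)=O)[N:9]=[N:3][CH:2]=[C:1]1C(C)=O`, and what does the calculation say about the barrier of this step?

The step drawn here, read from left to right, is a 1,3-dipolar cycloaddition of a diazo compound to an alkyne.

Two bonds have to be made: C5-C1 and N3-C2. No bond breaks outright as drawn; the other changes are changes of bond order inside each partner.

Take the diazo compound, `COC(=O)[C:5](S(C)(=O)=O)=[N+:9]=[N-:3]`. Its chain of three atoms runs from C5 through N9 to N3. C5 carries a methyl ester group and a methylsulfonyl group, and a double bond joins it to N9. N9 is drawn with a formal positive charge, and N3, the end of the chain, with a formal negative charge. C5-N9 drops to a single bond. N9-N3 is drawn as a double bond on both sides of the arrow.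

The other molecule, `CC(=O)[C:1]#[CH:2]`, is a terminal alkyne joined to a ketone: C2 carries the hydrogen, and C1 carries the acetyl group. C1-C2, the triple bond, drops to a double bond.

Each end of the three-atom chain thus meets one alkyne carbon: C5 meets C1, and N3 meets C2. At the saddle point the reacting atoms C5, N9, N3, C2 and C1 form a ring of five atoms.

What is new in the product, `COC(=O)[C@:5]1(S(C)(=O)=O)[N:9]=[N:3][CH:2]=[C:1]1C(C)=O`, is a five-membered ring holding a nitrogen-nitrogen double bond and a carbon-carbon double bond, with no formal charges left. C5 is now a ring carbon with four single bonds, bearing the ester and sulfonyl groups, and it is drawn with one configuration.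

On geometries from B3LYP-D3(BJ)/def2-SVP throughout: electronic energies in the gas phase, with barriers from the separated molecules. This step's barrier reads 18.0 kcal/mol at M06-2X/def2-TZVP and 15.9 kcal/mol at ωB97M-V/def2-TZVP, a move by -2.1 kcal/mol. That move has a median of -1.9 kcal/mol in its class (226 steps computed alike) and runs from -2.4 kcal/mol to -1.4 kcal/mol in eight of ten: this step lies inside that span. Add the class's median to a barrier at M06-2X/def2-TZVP: in eight of ten or more of these steps the sum lay within 0.5 kcal/mol of the barrier at ωB97M-V/def2-TZVP; on a next step of the class allow for as much. For this step too the sum came within the allowance: 16.1 kcal/mol, 0.2 kcal/mol from its barrier at ωB97M-V/def2-TZVP.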